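`COC(=O)[C@:3]12CC(C)(C)[C@H:7]([CH:2]=[CH:6]1)[O:5][C:4]2=O`

C3-C4 and C7-O5 are the two bonds that have to break in `COC(=O)[C@:3]12CC(C)(C)[C@H:7]([CH:2]=[CH:6]1)[O:5][C:4]2=O>>COC(=O)[C:3]1=[CH:6][CH:2]=[CH:7]C(C)(C)C1.O=[C:4]=[O:5]`. As drawn, from left to right, this step is a retro-Diels-Alder loss of carbon dioxide from the bicyclic adduct of a 2-pyrone and an alkene.

The reactant `COC(=O)[C@:3]12[CH:6]=[CH:2][C@H:7]([O:5][C:4]1=O)C(C)(C)C2` is a bridged bicycle with C3 and C7 as its bridgeheads. Three bridges of two atoms each join them. One is the alkene pair C6 and C2, each carbon bearing one hydrogen. One is the lactone unit of the carbonyl carbon C4 and the ring oxygen O5. The third is an unlabelled methylene carbon on C3, bonded to a quaternary carbon that carries two methyl groups and is attached to C7. Beyond its three bridge bonds, C3 bears the methyl ester group, and C7 bears one hydrogen.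

C3-C4 breaks at the bridgehead with the ester group, and C7-O5 breaks at the bridgehead with the hydrogen. The C4 and O5 bridge leaves as `O=[C:4]=[O:5]`, in which O5-C4 rises to a double bond. What remains is `COC(=O)[C:3]1=[CH:6][CH:2]=[CH:7]C(C)(C)C1`, a six-membered carbocycle. In it, C3-C6 and C2-C7 each rise to a double bond and C6-C2 drops to a single bond, and C3 now bears the ester group on a carbon of the new diene.

The class here is one where one molecule passes through the saddle point; the barriers stand above the reactant at its lowest located minimum, and B3LYP-D3(BJ)/def2-SVP, gas phase, supplied energies, geometries and harmonic frequencies. To the electronic barrier is added the change in zero-point energy, the energy that a molecule's vibrations keep even at absolute zero. In electronic energy the barrier is 29.3 kcal/mol, with zero-point energy 26.9 kcal/mol: this step's correction comes to -2.4 kcal/mol. Among 413 steps of this class the correction runs from -2.7 kcal/mol to -2.4 kcal/mol in four cases of five, with -2.6 kcal/mol as its median; the step told here lies at the upper end of that range. Take 2.6 kcal/mol off a further step's electronic barrier to estimate its barrier with zero-point energy; of the class's counted steps at least four in five lay within the margin, 0.2 kcal/mol. Checked on this step itself: 26.7 kcal/mol from the rule, 26.9 kcal/mol from the calculation, a distance of 0.2 kcal/mol, inside the margin.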